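`c12nc(C)c[n:3]n1c(cn2)-c1cccc(c1)-c1ccccc1C#N.C([CH2:1][Br:5])=C`

A: The bonds at stake are N3-C1 and C1-Br5, in `c12nc(C)c[n:3]n1c(cn2)-c1cccc(c1)-c1ccccc1C#N.C([CH2:1][Br:5])=C>>[CH2:1]([n+:3]1cc(nc2ncc(n12)-c1cc(ccc1)-c1ccccc1C#N)C)C=C.[Br-:5]`. N3-C1 forms and C1-Br5 breaks, in the same step.

B: What do the partners look like as drawn?

A: The substrate is a fused bicycle of a five-membered and a six-membered ring, with a methyl group on the six-membered ring and a biphenyl arm carrying a cyano group on the five-membered ring. N3 is bonded to the bridgehead nitrogen. In the allyl bromide, C1 carries Br5 and a vinyl group. In the product, N3 bears C1 and a formal positive charge, and Br5 is a bromide anion. The change drawn is a substitution of halide by a pyridine-type nitrogen.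

B: Two neutral molecules on the left, two ions on the right. How high is the saddle point? In which kind of energy, and counted from what?

A: We need a convention: the zero is the isolated molecules, with gas-phase electronic energy, except where stated. The neural network potential OrbMol v2 yielded both geometries and energies. The step has a barrier of 33.6 kcal/mol in electronic energy above the separated molecules. The barrier comes from one starting conformer.

B: That is bare electronic energy. Where does free energy place the same saddle point?

A: In free energy (1 atm, 298 K, Grimme's treatment of low modes), the barrier counted from the separated molecules lies 14.5 kcal/mol higher than in electronic energy. The step then has a barrier of 48.1 kcal/mol in free energy above the separated molecules.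

B: What does the treatment of low modes after Grimme do?

A: It places the entropy of each vibration between that of a harmonic oscillator and that of a free rotor, closer to the rotor the softer the vibration, while zero-point energy and enthalpy stay harmonic.

B: Is there another zero for the count?

A: There is, and the same saddle point then carries a barrier of 42.1 kcal/mol in electronic energy above the complex of the two partners. From the two partners' complex the electronic barrier is 8.5 kcal/mol higher than from the isolated molecules.

B: And in free energy?

A: The same saddle point carries a barrier of 43.2 kcal/mol in free energy above the complex of both partners. The potential was trained to match ωB97M-V in def2-TZVPD.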